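Look at the drawing and ask what sits on and beside the reacting atoms: `O=[S@:2]1[CH2:4][C:5](c2cccc(C(F)(F)F)c2)=[CH:8][CH2:3][O:7]1>>O=[S:2]=[O:7].FC(F)(F)c1cccc([C:5](=[CH2:4])[CH:8]=[CH2:3])c1`. The step drawn here, read from left to right, is a retro-hetero-Diels-Alder loss of sulfur dioxide from a sultine to a diene.

Start on the left, with the sultine. You can count six atoms in its ring: S2, C4, C5, C8, C3 and O7. What sits on sulfur? S2 carries a doubly bonded oxygen next to its ring bonds to C4 and O7, and the drawing marks it as a stereocentre. What about the two carbons that are attached to the heteroatoms? Both C4 and C3 are methylene carbons: C4 lies between S2 and C5, and C3 lies between C8 and O7. And what sits on C5? You find a phenyl ring with a trifluoromethyl group in the meta position. C5 is doubly bonded to C8, and C8 carries one hydrogen.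

Now turn to the right side, where you have two separate molecules. One is sulfur dioxide, in which S2 holds O7 and the second oxygen by double bonds. The other is the diene, an open chain running C4, C5, C8, C3, with a methylene group at each end and the substituted phenyl ring on C5.

Which bonds are gone? Two bonds break, C4-S2 and C3-O7, and the ring opens. Which bonds are new? No new pair of atoms is joined, but C4-C5 rises to a double bond, C8-C3 rises to a double bond and O7-S2 rises to a double bond. C5-C8 drops to a single bond.

All energies are electronic energies in the gas phase; both levels are run on one set of geometries, from B3LYP-D3(BJ)/def2-SVP; a reaction energy is the difference between the separate, relaxed molecules of the two sides. From M06-2X/def2-TZVP to ωB97M-V/def2-TZVP this step's reaction energy goes from 12.2 kcal/mol to 9.8 kcal/mol; that is a shift of -2.4 kcal/mol. Within the class, over 326 counted steps, shifts run from -2.5 kcal/mol to -1.1 kcal/mol in eight cases of ten, with a median of -2.0 kcal/mol; among those counted, this step lies inside that span. For a further step in this class, its reaction energy at M06-2X/def2-TZVP less 2.0 kcal/mol stands for the one at ωB97M-V/def2-TZVP, usually to within 0.9 kcal/mol (how far the span above reaches from its median); that margin is on the change of level alone. On this step: 12.2 kcal/mol less 2.0 kcal/mol gives 10.2 kcal/mol; at ωB97M-V/def2-TZVP the calculation gives 9.8 kcal/mol, 0.4 kcal/mol away, inside the margin.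

How often such an estimate holds was counted on some computed cases of the class; for further cases it may hold less often.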